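`C/C=[C:4](O)/[C:7](C)=[N:9]\N`

C4-N9 is the bond to form and C4-C7 the bond to break in `C/C=[C:4](O)/[C:7](C)=[N:9]\N>>C/C=[C:4](O)/[N+:9](N)=[C-:7]\C`. In this step, as in every member of its class, a carbon-nitrogen bond forms and a carbon-carbon bond breaks; the members are steps that start from one molecule, all from two public data sets and recomputed here. In the steps of one class the same bonds change and the same ones share an atom; the members have at most 10 non-hydrogen atoms.

The reactant `C/C=[C:4](O)/[C:7](C)=[N:9]\N` is an open chain with no formal charges, and the product `C/[C-:7]=[N+:9](N)\[C:4](O)=C\C` is an isomer of it. C4 bears a hydroxyl group and is doubly bonded to a carbon that carries a methyl group and a hydrogen. That end of the chain is an enol. C7 bears a methyl group and is doubly bonded to N9, and N9 bears an amino group. That end of the chain is a hydrazone. The single bond C4-C7 joins the two ends, giving C7 three neighbours: C4, N9 and its methyl carbon. N9 has two neighbours in the reactant, C7 and the amino nitrogen, and it stands one atom away from C4, linked through C7. The unit that changes partner is the whole enol end, attached through C4: it is bonded to C7 in the reactant and to N9 in the product.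

In the product, the new C4-N9 bond gives N9 three neighbours, C4, C7 and the amino nitrogen, along with a formal positive charge. C7 now has two neighbours, N9 and its methyl carbon, carries no hydrogen as drawn, and bears a formal negative charge.

In this class one molecule passes through the saddle point; its barriers here are measured from the minimum at the reactant end of the path, at B3LYP-D3(BJ)/def2-SVP, on that level's own geometries and harmonic frequencies, the gas ideal at 1 atm, 298.15 K. A free energy of activation holds more than the electronic barrier: the changes in zero-point energy and thermal enthalpy, and the entropy change times minus the temperature. This step's barrier: 93.4 kcal/mol in electronic energy, 91.0 kcal/mol in free energy; the correction is -2.4 kcal/mol. 250 of this class's steps give a median correction of -2.0 kcal/mol; their middle four fifths span -3.3 kcal/mol to -1.3 kcal/mol; the step told here lies inside that range. A margin of 1.3 kcal/mol around the electronic barrier less 2.0 kcal/mol took in at least four in five of these steps: keep it for a further step. 93.4 kcal/mol less 2.0 kcal/mol leaves 91.4 kcal/mol; computed: 91.0 kcal/mol; the gap, 0.4 kcal/mol, lies inside the margin.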